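`O=[c:1]1[o:5][n:3][c:8](-[c:2]2ccccn2)[o:4]1`

Which bonds have to be made and broken among the labelled atoms C1, C2, N3, O4, O5 and C8 of `O=[c:1]1[o:5][n:3][c:8](-[c:2]2ccccn2)[o:4]1>>O=[C:1]=[O:5].c1cc[c:2]([N:3]=[C:8]=[O:4])nc1`?

The step drawn here, read from left to right, is a loss of carbon dioxide from a dioxazolone to an isocyanate (the Lossen type).

What is the reactant? It is a five-membered ring of C1, O5, N3, C8 and O4, taken in that order, and O4 closes the ring on C1. C1 stands between the two ring oxygens, O4 and O5, and carries a third oxygen outside the ring as a carbonyl group. N3 is bonded to O5 and, by a double bond as drawn, to C8; it carries no hydrogen. C8 stands between N3 and O4.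

What sits on this ring? There is one substituent, a pyridine ring on C8, joined through its carbon C2. The pyridine nitrogen is a direct neighbour of C2 and carries no label. C2 and N3 are both neighbours of C8 in the reactant.

Which bonds break? Three do. C2-C8 breaks, the link between the two rings. N3-O5 breaks and C1-O4 breaks, both inside the five-membered ring, so that ring gives two fragments: C1 with O5 and the carbonyl oxygen, and N3 with C8 and O4.

Which bond forms? One does: C2-N3 forms, joining the pyridine carbon to the nitrogen. No bond to hydrogen is among the changes.

Which bonds change their order as drawn? O5-C1 rises to a double bond, and C8-O4 rises to a double bond.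

What does the one reactant molecule give? It gives two molecules: carbon dioxide, `O=[C:1]=[O:5]`, with two double bonds at C1, and the isocyanate `[O:4]=[C:8]=[N:3][c:2]1ccccn1`, in which N3 now bears the pyridine ring at C2 and C8 bears only N3 and O4.

Both barriers count from the reactant at its lowest located minimum, at B3LYP-D3(BJ)/def2-SVP, with geometries and harmonic frequencies of that level, as an ideal gas at 298.15 K and 1 atm; in this class one molecule passes through the saddle point.

From electronic to Gibbs free energy a barrier adds three changes: zero-point energy, thermal enthalpy, and entropy times minus the temperature.

This reaction's barrier: 41.5 kcal/mol in electronic energy, 37.2 kcal/mol in free energy; the correction is -4.3 kcal/mol.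

By itself the entropy term is -1.8 kcal/mol: on one molecule's way to the saddle point, translation and nearly all rotation stay as they were.

In the 233 reactions counted for this class the median correction is -4.2 kcal/mol, four in five from -4.8 kcal/mol to -3.7 kcal/mol; here it lies inside that range.

What to try on a further reaction of the class: take off 4.2 kcal/mol, allow a margin of 0.6 kcal/mol; at least four cases in five stayed inside that.

Here: 37.3 kcal/mol with the median correction, 37.2 kcal/mol by the calculation: 0.1 kcal/mol apart, inside the margin.

How often such an estimate holds was counted on some computed cases of the class; for further cases it may hold less often.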